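Look at this step with me: how high is its barrier?

`N(=C\c1ccc(-c2[nH]c(-c3ccccc3)nc2-c2ccncc2)[c:4]c1OC[CH:7]=[CH2:5])/O>>c1c(-c2c([nH]c(-c3ccccc3)n2)-c2ccc(c3OC[CH:7][CH2:5][c:4]23)/C=N/O)ccnc1`

Begin with what you can read off the drawing. C4 is a carbon of the benzene ring that carries no hydrogen and no substituent. On one side of C4 stands the ring carbon bearing the imidazole ring, which itself carries a phenyl group and a pyridyl group. On the other side stands the ring carbon bearing the ether oxygen, and the neighbouring ring carbon bears the oxime group. A methylene group links that oxygen to C7, and C7 is double-bonded to C5, the terminal carbon of the allyl group.

As drawn, the step is an attack of an aryl radical on an allyl group that makes a six-membered ring.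

What has to change? C5-C4 forms, and C5-C7 drops to a single bond. In the product, C7 carries one hydrogen and the unpaired electron, and C5 is a methylene group in the new ring.

How long is the new bond at the transition state, and what has become of the double bond there? The optimised structure shows a C5-C4 separation of 2.29 Å in the transition state, and the product has C5-C4 measuring 1.51 Å in the path's last minimum. For the other bond, the computation finds a C5-C7 distance of 1.32 Å at the path's start, C5-C7 measuring 1.35 Å in the transition structure and C5-C7 measuring 1.48 Å at the path's end.

Now you can turn to the energies: the measure is gas-phase free energy (298 K, 1 atm, low modes treated after Grimme), from the starting minimum. The coordinates and energies rest on OrbMol v2, which is a neural network potential.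

So what is the barrier? The calculation gives this step a barrier of 7.2 kcal/mol. The path started from a single initial conformer.

And where does the product lie? The step comes out with a -37.7 kcal/mol reaction energy from one end of the path to the other. The potential was built to copy ωB97M-V with def2-TZVPD.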